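`O=[C:7]=[C:5](Cl)Cl.C1COC([C:3]#[CH:4])O1`

The bonds to make are C5-C3 and C7-C4, and I read them off `O=[C:7]=[C:5](Cl)Cl.C1COC([C:3]#[CH:4])O1>>O=[C:7]1[C:5](Cl)(Cl)[C:3](C2OCCO2)=[CH:4]1`. I commit to that pairing. C5 is the ketene carbon with both chlorines. C7 is the ketene carbon with the oxygen. C3 is the alkyne carbon that carries the five-membered ring with its two oxygens. C4 is the alkyne carbon that carries the hydrogen.

Nothing is drawn as leaving. Every atom of both reactants ends up in the product. The drawing shows further changes. C5-C7 drops to a single bond. C4-C3 is a triple bond in the reactant and a double bond in the product.

Now I check the product. It holds a four-membered ring. I walk round it: C7, C5, C3, C4, and back to C7. C7 keeps its oxygen as a carbonyl group. C5 keeps both chlorines. C3 keeps the ring with the two oxygens. C4 keeps its hydrogen.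

As drawn, from left to right, this step is a [2+2] cycloaddition of a ketene with an alkyne to a cyclobutenone.

That fixes the structures. Three questions stay open. How high is the saddle point? How far does that number move when the structures stay and the level changes? Where does the step end?

An energy needs a convention, and I settle it now: unless the sentence names something else, read every energy as electronic energy at ωB97M-V/def2-TZVP on geometries from B3LYP-D3(BJ)/def2-SVP in the gas phase and every barrier as measured from the complex of the two partners. For this saddle point, the calculation gives a 19.4 kcal/mol barrier in electronic energy above the complex of the two partners at ωB97M-V/def2-TZVP//B3LYP-D3(BJ)/def2-SVP in the gas phase.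

That is one way to quote the barrier. Now I hold the geometries still and change only the method. In the calculation, one set of structures, the saddle point and the minima on both sides as optimised at B3LYP-D3(BJ)/def2-SVP, gives a barrier in electronic energy above the complex of the two partners in the gas phase of 16.0 kcal/mol at B3LYP-D3(BJ)/def2-SVP, 16.4 kcal/mol at B3LYP/6-31G(d), 17.8 kcal/mol at M06-2X/6-311+G(d,p), 19.4 kcal/mol at ωB97X-D/def2-TZVP and 19.4 kcal/mol at ωB97M-V/def2-TZVP.

Next I take each method in turn against the one that made the geometries. I start with the pair that shares a functional name. From B3LYP-D3(BJ)/def2-SVP to B3LYP/6-31G(d)//B3LYP-D3(BJ)/def2-SVP the barrier, counted from the complex of the two partners, moves by 0.4 kcal/mol: the two values count as about the same (this shift includes the effect of dropping the dispersion correction); both barriers are in electronic energy in the gas phase.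

I move on to the second comparison. From B3LYP-D3(BJ)/def2-SVP to M06-2X/6-311+G(d,p)//B3LYP-D3(BJ)/def2-SVP the barrier, counted from the complex of the two partners, rises by 1.8 kcal/mol; both barriers are in electronic energy in the gas phase.

I finish the comparisons with the third one. From B3LYP-D3(BJ)/def2-SVP to ωB97X-D/def2-TZVP//B3LYP-D3(BJ)/def2-SVP the barrier, counted from the complex of the two partners, rises by 3.4 kcal/mol; both barriers are in electronic energy in the gas phase.

That leaves the end of the path, where the four-membered ring stands closed.

This step has a reaction energy that comes to -53.3 kcal/mol in electronic energy between the minima at the two ends of the path at B3LYP-D3(BJ)/def2-SVP in the gas phase.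

It also has a reaction energy that comes to -53.2 kcal/mol in electronic energy between the minima at the two ends of the path at ωB97M-V/def2-TZVP//B3LYP-D3(BJ)/def2-SVP in the gas phase.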